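`C[c:1]1nc[cH:7][n:4][n:8]1.CN(C)C(=O)[C:2]#[CH:6]`

Groups at the reacting atoms, straight off the drawing: a methyl group on C1 of the triazine, a hydrogen on C7, a dimethylamide group on C2 of the alkyne, a hydrogen on C6, and no substituent on the ring nitrogens N4 and N8. The step as drawn: `C[c:1]1nc[cH:7][n:4][n:8]1.CN(C)C(=O)[C:2]#[CH:6]>>CN(C)C(=O)[c:2]1[c:1](C)nc[cH:7][cH:6]1.[N:4]#[N:8]`. The step drawn here, read from left to right, is a Diels-Alder reaction of a triazine or pyridazine with an alkyne in which dinitrogen leaves in the same kinetic step. From the saddle point the path followed at this level leads down to the aromatic ring and dinitrogen and passes the bicyclic adduct's geometry without stopping at a minimum.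

Left side, two molecules. The triazine is a six-membered ring of three nitrogens and three carbons: from C1 the ring runs through N8, N4 and C7, then through an unlabelled carbon bearing a hydrogen and an unlabelled nitrogen back to C1. N4 and N8 are neighbours, and C1 and C7 stand opposite each other across the ring. The other reactant is a terminal alkyne: C2-C6 is its triple bond, C6 is the terminal carbon, and the carbonyl carbon of the amide is attached to C2.

Right side, two molecules again. C1-C2 forms and C7-C6 forms; C1-N8 breaks and N4-C7 breaks. One product is a pyridine, its six-membered ring holding C2 and C6 where the triazine held N8 and N4, with C2-C6 drawn as a ring bond. The other product is dinitrogen, made of N4 and N8, with N8-N4 drawn as a triple bond. The methyl group and the dimethylamide group now stand on neighbouring ring carbons of the pyridine.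

A reaction energy is the difference between the separate, relaxed molecules of the two sides; the energies are electronic, in the gas phase; both levels are run on one set of geometries, from B3LYP-D3(BJ)/def2-SVP. For this step the calculation gives a reaction energy of -98.1 kcal/mol at B3LYP-D3(BJ)/def2-SVP and of -100.5 kcal/mol at ωB97M-V/def2-TZVP: a shift of -2.4 kcal/mol. Within the class, over 156 counted steps, the shift has a median of -2.1 kcal/mol, eight of ten from -3.2 kcal/mol to -1.1 kcal/mol; this step, one of those counted, lies inside that span. Given a further step of the class, the reaction energy at ωB97M-V/def2-TZVP is estimated as the one at B3LYP-D3(BJ)/def2-SVP less 2.1 kcal/mol; the margin is 1.1 kcal/mol, that span's farthest reach from its median; the margin is on the shift between the two levels alone, not on how accurate either level is. Applied to this step, the rule turns -98.1 kcal/mol into -100.2 kcal/mol (less 2.1 kcal/mol), against -100.5 kcal/mol at ωB97M-V/def2-TZVP, a gap of 0.3 kcal/mol, inside the margin.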